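`COC(=O)[C:1](C)=[N+:2]=[N-:9].Br[C:3]#[CH:6]`

The bonds that change in this case lie in a ring of five atoms: C1, N2 and N9 of the diazo ester `COC(=O)C(C)=[N+]=[N-]`, and C3 and C6 of bromoethyne, `C#CBr`. With labels the reaction is `COC(=O)[C:1](C)=[N+:2]=[N-:9].Br[C:3]#[CH:6]>>COC(=O)[C@:1]1(C)[N:2]=[N:9][CH:6]=[C:3]1Br`. In the first partner C1 carries a methyl group and a methyl ester group and is tied through N2 to the terminal N9; as drawn, N2 bears the positive and N9 the negative formal charge. In the second partner C3 carries the bromine and C6 the hydrogen. Two bonds form: C1-C3 is a new bond between the two carbon atoms that bear substituents, and N9-C6 is a new bond between the terminal nitrogen and the unsubstituted end of the alkyne. Inside the ring, C1-N2 drops to a single bond and C3-C6 drops to a double bond. The product `COC(=O)[C@:1]1(C)[N:2]=[N:9][CH:6]=[C:3]1Br` is a five-membered ring without formal charges, in which C1 has four single bonds and the bromine stands on the ring carbon next to it.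

The drawn structures leave several matters open. Where on the path does the transition state lie? How long are the two new bonds there, and what bond orders do they have? How high is the barrier? What remains to be done close to the product end?

Two conventions are needed for the discussion. For the energies, barriers are counted from the complex of the two partners; unless something else is named they are given in electronic energy, in the gas phase, at B3LYP-D3(BJ)/def2-SVP. For the electronic quantities, the charges are IAO charges and the bond orders are of Wiberg's kind, in the IAO basis.

As to the form of the path, the path has a single stage. On the position of the saddle point, judged by how far the bond changes have come, the transition state is early. The quantities to inspect at that place are the two distances across the gap between the partners and the bond orders that belong to them: 31% into the stretch of the path in which the bonds change, the electronic energy at B3LYP-D3(BJ)/def2-SVP in the gas phase stands at 18.2 kcal/mol above the complex of the two partners; C1-C3 is 2.29 Å long (bond order 0.27), N9-C6 is 2.25 Å long (0.28). Counted in this way, the climb comes out as a barrier of 18.2 kcal/mol in electronic energy above the complex of the two partners at B3LYP-D3(BJ)/def2-SVP in the gas phase. A single-point energy on the same geometries yields a barrier of 20.6 kcal/mol in electronic energy above the complex of the two partners at ωB97M-V/def2-TZVP//B3LYP-D3(BJ)/def2-SVP in the gas phase.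

How is the change of each new bond placed along the path? For the carbon-carbon bond, C1-C3 reaches half of its change at 47% of the stretch of the path in which the bonds change. For the nitrogen-carbon bond, N9-C6 reaches half of its change at 53% of that stretch.

What is left to examine is the product end of the stretch, where the ring is to be judged by the same two distances and by the energy relative to the starting complex: 96% into the stretch of the path in which the bonds change, the electronic energy at B3LYP-D3(BJ)/def2-SVP in the gas phase stands at 36.5 kcal/mol below the complex of the two partners; C1-C3 is 1.57 Å long (bond order 0.95), N9-C6 is 1.56 Å long (1.00).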